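Here is the problem as it is set. We are given the step `C[NH:8][C:4](=[O:2])[CH:7](C)C>>C/[N:8]=[C:4]1\[O:2][C:7]1(C)C.[H][H]`, in which an amide gives up a hydrogen molecule and closes a small ring. The level is B3LYP-D3(BJ)/def2-SVP in the gas phase and the energies are given in electronic energy, unless something else is named; a barrier is counted from the minimum at the reactant end of the path. How high is the barrier of this step, and what is its reaction energy?

We start with the drawing. The reactant `C[NH:8][C:4](=[O:2])[CH:7](C)C` carries H8 on N8 and H7 on C7, with the carbonyl carbon C4 between these two atoms. In the products, N8-H8 breaks and C7-H7 breaks, H8-H7 forms, and O2-C7 forms. The ring of `C/[N:8]=[C:4]1\[O:2][C:7]1(C)C` has three members: C4, O2 and C7. As drawn, C4-O2 drops to a single bond and N8-C4 rises to a double bond. At the transition state the reacting atoms form a ring of six atoms.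

What would one say from the structures alone? The forecaster reasoned that four bonds changing in one event would demand a highly organised cyclic arrangement. It reasoned that the small ring with its exocyclic double bond should be costly, and that the stabilisation of the amide would be lost. The forecaster judged the help from the two methyl groups on C7 to be slight, so it expected a very high barrier. For the geometry, the forecaster expected the new bond between the two hydrogens to be short already. It thought the bond from carbon to hydrogen should be clearly stretched, since it mistakenly assumed this bond to be the stronger of the two breaking ones, when in fact the amide N-H bond is the stronger.

Now the numbers. For the climb, the calculation gives a barrier in electronic energy above the minimum at the reactant end of the path at B3LYP-D3(BJ)/def2-SVP in the gas phase that comes to 95.3 kcal/mol. The blind forecast of 98.0 kcal/mol for the barrier in electronic energy above the minimum at the reactant end of the path at B3LYP-D3(BJ)/def2-SVP in the gas phase was 2.7 kcal/mol too high. The other end of the path lies at a 70.0 kcal/mol reaction energy in electronic energy between the minima at the two ends of the path at B3LYP-D3(BJ)/def2-SVP in the gas phase.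

Where do the atoms stand at the top? The optimised saddle point has 0.87 Å for H8-H7 and 2.09 Å for O2-C7 and 1.91 Å for C7-H7 and 1.64 Å for N8-H8 at the transition state. On the hydrogen pair, the forecast of 0.95 Å for H8-H7 was 0.08 Å too long, which counts as a hit. As for the bond at the alpha carbon, the forecast of 1.55 Å for C7-H7 was 0.36 Å too short.

How far has each bond come? Here the charges are IAO charges and the bond orders are of Wiberg's kind, in the IAO basis. We find that C7-H7 and N8-H8 are about equally far along at the transition state, and along the path O2-C7 lags behind H8-H7. In position, the saddle point is late.

In short: a barrier of 95.3 kcal/mol in electronic energy above the minimum at the reactant end of the path at B3LYP-D3(BJ)/def2-SVP in the gas phase; a reaction energy of 70.0 kcal/mol in electronic energy between the minima at the two ends of the path at B3LYP-D3(BJ)/def2-SVP in the gas phase.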